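`C[C:9](=[O:8])[C-:3](C)[N+:2]#[C:7]C(F)F`

A: C7-O8 is the one bond to make in `C[C:9](=[O:8])[C-:3](C)[N+:2]#[C:7]C(F)F>>C[c:9]1[o:8][c:7](C(F)F)[n:2][c:3]1C`, and as drawn no bond breaks outright.

B: What else differs between the two sides?

A: On the left, C9-O8 is a double bond, C3-C9 a single bond and C7-N2 a triple bond. C3 carries the formal negative charge and N2 the formal positive one. On the right, the charges are gone and C3, C9, O8, C7 and N2 form a five-membered ring. C9-O8 drops to a single bond, C7-N2 drops to a double bond and C3-C9 rises to a double bond.

B: And the substituents?

A: C3 and C9 each carry a methyl group, and C7 carries the difluoromethyl group.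

A: The step drawn here, read from left to right, is a ring closure of a C-acyl nitrile ylide to an oxazole.

B: Where were the structures found?

A: The saddle point and the minima on both sides were optimised at B3LYP-D3(BJ)/def2-SVP. Every other level is a single point on those geometries.

B: How high is the barrier, and how far does the number differ from level to level? How much energy separates the two ends?

A: For the energies, unless something else is named, an energy here is an electronic energy at B3LYP-D3(BJ)/def2-SVP in the gas phase and a barrier is counted from the reactant at its lowest located minimum.

B: Take the shifts one level at a time, beginning with B3LYP/6-31G(d).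

A: With B3LYP-D3(BJ)/def2-SVP as the reference, B3LYP/6-31G(d)//B3LYP-D3(BJ)/def2-SVP moves the barrier, counted from the reactant at its lowest located minimum, by no more than 0.1 kcal/mol, in electronic energy in the gas phase: the two values count as about the same.

B: Now M06-2X/6-31G(d).

A: With B3LYP-D3(BJ)/def2-SVP as the reference, M06-2X/6-31G(d)//B3LYP-D3(BJ)/def2-SVP gives a barrier, counted from the reactant at its lowest located minimum, that is 1.2 kcal/mol higher, in electronic energy in the gas phase.

B: And M06-2X/6-311+G(d,p)?

A: With B3LYP-D3(BJ)/def2-SVP as the reference, M06-2X/6-311+G(d,p)//B3LYP-D3(BJ)/def2-SVP gives a barrier, counted from the reactant at its lowest located minimum, that is 1.6 kcal/mol higher, in electronic energy in the gas phase.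

B: Finally, ωB97X-D/def2-SVP.

A: With B3LYP-D3(BJ)/def2-SVP as the reference, ωB97X-D/def2-SVP//B3LYP-D3(BJ)/def2-SVP moves the barrier, counted from the reactant at its lowest located minimum, by no more than 0.2 kcal/mol, in electronic energy in the gas phase: the two values count as about the same.

B: Now the barriers themselves, starting where the structures were optimised.

A: The ring closure faces a barrier that comes to 5.2 kcal/mol above the reactant at its lowest located minimum, in electronic energy at B3LYP-D3(BJ)/def2-SVP in the gas phase.

B: And the single points, in the same order?

A: The calculation gives a barrier that comes to 5.1 kcal/mol above the reactant at its lowest located minimum, in electronic energy at B3LYP/6-31G(d)//B3LYP-D3(BJ)/def2-SVP in the gas phase. Next comes a barrier that comes to 6.4 kcal/mol above the reactant at its lowest located minimum, in electronic energy at M06-2X/6-31G(d)//B3LYP-D3(BJ)/def2-SVP in the gas phase. Then the step has a barrier that comes to 6.8 kcal/mol above the reactant at its lowest located minimum, in electronic energy at M06-2X/6-311+G(d,p)//B3LYP-D3(BJ)/def2-SVP in the gas phase. The final entry is a barrier that comes to 5.0 kcal/mol above the reactant at its lowest located minimum, in electronic energy at ωB97X-D/def2-SVP//B3LYP-D3(BJ)/def2-SVP in the gas phase.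

B: What about the two ends of the step, level by level?

A: Computed for the optimised structures, the step has a reaction energy of -41.9 kcal/mol between the reactant and the product, each at its lowest located minimum, in electronic energy at B3LYP-D3(BJ)/def2-SVP in the gas phase. The first single point gives a reaction energy of -43.5 kcal/mol between the reactant and the product, each at its lowest located minimum, in electronic energy at B3LYP/6-31G(d)//B3LYP-D3(BJ)/def2-SVP in the gas phase. Next stands a reaction energy of -50.7 kcal/mol between the reactant and the product, each at its lowest located minimum, in electronic energy at M06-2X/6-31G(d)//B3LYP-D3(BJ)/def2-SVP in the gas phase. After that comes a reaction energy of -47.7 kcal/mol between the reactant and the product, each at its lowest located minimum, in electronic energy at M06-2X/6-311+G(d,p)//B3LYP-D3(BJ)/def2-SVP in the gas phase. The series closes with a reaction energy of -49.3 kcal/mol between the reactant and the product, each at its lowest located minimum, in electronic energy at ωB97X-D/def2-SVP//B3LYP-D3(BJ)/def2-SVP in the gas phase.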